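`c1ccc(-c2n[o:3][c:5]3c2nc[cH:9][c:7]3-[c:2]2[cH:1]ncc[c:8]2[CH3:10])cc1`

Start with the rings: a pyridine ring and an isoxazole ring share an edge, with O3 bonded to the fusion carbon C5, and together they make the fixed bicycle. A phenyl ring hangs off the isoxazole carbon next to the isoxazole nitrogen, and a second pyridine ring joins the bicycle through a single bond from its C2 to C7. Here it is: `c1ccc(-c2n[o:3][c:5]3c2nc[cH:9][c:7]3-[c:2]2[cH:1]ncc[c:8]2[CH3:10])cc1`. The moving part is that second pyridine ring, which spins about C2-C7 while the bicycle stays put, and start and end are drawn alike. What happens here is a biaryl-type turn through the plane. Next to the axis, C8 bears a methyl group, C1 bears a hydrogen, C5 belongs to a fused ring and C9 bears a hydrogen. A neural network potential, OrbMol v2, supplied both geometries and energies.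

The forecaster took the methyl group on C8 as the main source of strain and placed the rings well out of plane at the start. O3 seemed to add a little crowding, though the geometry of the five-membered ring splayed it away from the pivot, making it a weaker ortho substituent than a free group. Conjugation between the electron-poor rings looked too weak to resist the twist much, which put the starting angle a little below that of a doubly hindered biaryl. The forecaster judged this path the easier of the planar passages, with the methyl group sliding past the small H9 and with H1 passing O3. The methyl against H9 contact recalled a singly ortho-methylated biphenyl, with a moderate cost paid in bond-angle splaying and some ring bending. The H1 to O3 contact looked tight, yet the neighbouring ring nitrogen polarised H1, which made the contact possibly mildly attractive and largely offset the extra repulsion. Regained conjugation helped slightly, and the forecaster settled on a moderate barrier.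

Now the calculation. The potential was trained to reproduce ωB97M-V/def2-TZVPD results. At the transition state C8 faces C9 and C1 faces C5. At the transition state the twist of one ring against the other comes to 0°; it is about 55° in the first minimum and about 55° in the second minimum. The guess for the twist at the start, 60°, lay about 5° too wide. The torsion C8-C2-C7-C5 is 180° at the transition state. Where C8 passes C9, the nearest approach is H10···H9 at 1.99 Å, and where C1 passes C5, H1···O3 closes to 2.02 Å at the transition state. In the first minimum C2-C7 is 1.48 Å, at the transition state 1.49 Å, in the second minimum 1.48 Å, and the angle C2-C7-C5 is 123° in the first minimum, 124° at the transition state and 123° in the second minimum.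

Then the energies. The scale is gas-phase electronic energy, and a barrier counts from the starting minimum, unless said otherwise. The turn crosses a 6.2 kcal/mol barrier in electronic energy, and the thermal terms give a free energy barrier of 7.6 kcal/mol at 298 K (low modes after Grimme). Only one starting conformer was followed. The guess for the barrier in electronic energy, 6.5 kcal/mol, lay 0.3 kcal/mol too high. The end lies at 0.0 kcal/mol in electronic energy against the start, which counts as level, and the free energy of the step at 298 K comes to 0.0 kcal/mol. The passage with C8 facing C5 was not computed.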